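Begin with the starting material, `Clc1ccc(/[CH:3]=[CH:2]\[CH2:8][N:9]=[N+:6]=[N-:7])cc1`. C3 carries a benzene ring with chlorine para to the chain, and C3 is double-bonded to C2. C2 is joined to C8, a methylene carbon, and C8 holds the azide through N9. The azide runs N9, N6, N7, with N7 as its terminal nitrogen.

The product is `Clc1ccc([C@H:3]([N:7]=[N+:6]=[N-:9])[CH:2]=[CH2:8])cc1`. The ring stays on C3, but C3 now holds the azide as well, through N7, while C2 and C8 make up a terminal vinyl group.

Lay the two drawings side by side and the changes can be read straight off them. N7-C3 forms. N9-C8 breaks. C2-C3 drops to a single bond, and C8-C2 rises to a double bond. The azide has moved across the three-carbon chain, and its two ends have swapped roles: the nitrogen that was terminal is now the one on carbon.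

The step drawn here, read from left to right, is a [3,3]-sigmatropic shift of an allylic azide (Winstein rearrangement).

Anyone planning to make one of these compounds has a plain question: how high is the barrier? A second question comes with it: how far does that number move when the energy method changes? One saddle point can carry several correct barrier values, so each value needs its conditions beside it.

To fix the terms, the level is ωB97M-V/def2-TZVP//B3LYP-D3(BJ)/def2-SVP in the gas phase, the energies are given in electronic energy and a barrier is counted from the reactant at its lowest located minimum, unless something else is named. The climb to the saddle point comes out as a 28.4 kcal/mol barrier above the reactant at its lowest located minimum, in electronic energy at ωB97M-V/def2-TZVP//B3LYP-D3(BJ)/def2-SVP in the gas phase.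

Now keep the structures and swap the energy method. Side by side, on the geometries optimised at B3LYP-D3(BJ)/def2-SVP, the saddle point's and those of the minima on both sides, the barrier in electronic energy above the reactant at its lowest located minimum in the gas phase comes to 26.5 kcal/mol at B3LYP-D3(BJ)/def2-SVP, 26.0 kcal/mol at B3LYP/6-31G(d), 29.3 kcal/mol at M06-2X/def2-TZVP, 30.5 kcal/mol at ωB97X-D/def2-TZVP and 28.4 kcal/mol at ωB97M-V/def2-TZVP.

Each of these values can also be held against the one from the method that produced the geometries. Taking the comparisons in turn, in electronic energy in the gas phase, the change from B3LYP-D3(BJ)/def2-SVP to B3LYP/6-31G(d)//B3LYP-D3(BJ)/def2-SVP moves the barrier, counted from the reactant at its lowest located minimum, by 0.5 kcal/mol: the two values count as about the same. Moving on, in electronic energy in the gas phase, the change from B3LYP-D3(BJ)/def2-SVP to M06-2X/def2-TZVP//B3LYP-D3(BJ)/def2-SVP raises the barrier, counted from the reactant at its lowest located minimum, by 2.8 kcal/mol. A third comparison completes the set: in electronic energy in the gas phase, the change from B3LYP-D3(BJ)/def2-SVP to ωB97X-D/def2-TZVP//B3LYP-D3(BJ)/def2-SVP raises the barrier, counted from the reactant at its lowest located minimum, by 4.0 kcal/mol.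

That leaves the question of where the step leads. The path ends with a reaction energy of 3.1 kcal/mol between the minima at the two ends of the path, in electronic energy at B3LYP-D3(BJ)/def2-SVP in the gas phase. It also carries a reaction energy of 2.0 kcal/mol between the minima at the two ends of the path, in electronic energy at ωB97M-V/def2-TZVP//B3LYP-D3(BJ)/def2-SVP in the gas phase.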